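What could the forecaster see, and what was hidden? It had the two drawn structures, the list of bonds that change, and the method and medium. It had no geometry of the saddle point and no energy.

What do the structures themselves say? The reactant is `[H]/[N:5]=[O+:7]/[CH-:6][CH2:9][OH:4]`, an open chain. C6 carries a formal negative charge and O7 next to it a formal positive charge, and O7 is drawn with a double bond to N5. C6 is also bonded to the methylene carbon C9, which bears the hydroxyl oxygen O4. The product is `[NH:5]1[O:7][CH:6]([OH:4])[CH2:9]1`, a ring of four atoms made of N5, O7, C6 and C9, with the hydroxyl group now on C6.

Which bonds must change between the two pictures? C6-O4 forms, C9-N5 forms, and C9-O4 breaks. The reacting atoms make a ring of five at the saddle point.

How did the forecaster reason toward a barrier? The forecaster pictured C6 attacking O4 in a three-centre arrangement. It reasoned that C9 would be captured by the lone pair on N5. The forecaster held that moving a hydroxyl group to the neighbouring carbon while closing a small ring would demand a compact transition state. It thought that the hydroxyl group should be a poor leaving group from carbon, and that this would add to the cost. The barrier was therefore expected to be high.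

Where did it expect the transition state to lie? The forecaster reasoned that the charged reactant should be unstable next to a neutral ring, and that this would pull the saddle point toward the reactant. It argued that breaking a strong carbon-oxygen bond while making two new bonds would hold the saddle point back. The guess was a central transition state, and both forming bonds were expected to be incomplete there.

What does the saddle point look like? The calculation gives lengths of 2.00 Å for C6-O4 and 2.14 Å for C9-N5 and 1.95 Å for C9-O4 at the transition state.

How far has each bond come? For what follows, the charges are IAO charges and the bond orders are of Wiberg's kind, in the IAO basis, at B3LYP-D3(BJ)/def2-SVP on the data set's geometries. The calculation gives a bond order of 0.38 for C6-O4 at the transition state, a bond order of 0.44 for C9-N5 and a bond order of 0.40 for C9-O4. On the shares of change: C6-O4 has made 35% of its change in bond order, C9-N5 has made 44% of its change in bond order, and C9-O4 has made 61% of its change in bond order. For the oxygen that changes carbon, at the transition state, C9-O4 is further along than C6-O4. Over all three, the three forming and breaking bonds have made 46% of their change in bond order on average at the transition state.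

How high is the climb? As a convention, energies are given in electronic energy at B3LYP-D3/TZVP in the gas phase, unless something else is named, and a barrier is counted from the reactant as the data set optimised it on its own. The energies are the RGD1 data set's own, at B3LYP-D3/TZVP; the set assigned the saddle point to this reaction with a trained classifier and reports no path followed from it at a DFT level; bond orders and charges are ours, at B3LYP-D3(BJ)/def2-SVP on the data set's geometries. The calculation gives a barrier of 51.7 kcal/mol in electronic energy at B3LYP-D3/TZVP in the gas phase (above the reactant as the data set optimised it on its own).

What lies on the other side? The calculation gives a reaction energy of -32.6 kcal/mol in electronic energy at B3LYP-D3/TZVP in the gas phase (between the molecules of the two sides, each as the data set optimised it on its own). For the way back it gives a reverse barrier of 84.3 kcal/mol in electronic energy at B3LYP-D3/TZVP in the gas phase (above the product as the data set optimised it on its own).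

What became of the guesses? On the energy, the blind forecast of 42.0 kcal/mol for the barrier in electronic energy at B3LYP-D3/TZVP in the gas phase (above the reactant as the data set optimised it on its own) came out 9.7 kcal/mol too low. On where the saddle point lies, the blind forecast that the transition state would be central holds: the transition state is central. On the new bond to oxygen, the blind forecast of 1.95 Å for C6-O4 at the transition state came out 0.05 Å too short, which counts as a hit. On the bond that closes the ring, the forecast of 2.05 Å for C9-N5 came out 0.09 Å too short, which counts as a hit.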